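On the left, `[CH:8]#[N+:5][NH-:6]` bears one hydrogen on its terminal carbon C8 and one on its terminal nitrogen N6, with a positive formal charge on the central nitrogen N5 and a negative formal charge on N6; `CC(=O)[C:3](C)=[CH2:4]` bears a methyl group and an acetyl group on C3 and two hydrogens on C4. On the right stands `CC(=O)[C@@:3]1(C)[NH:6][N:5]=[CH:8][CH2:4]1`. The step drawn here, read from left to right, is a 1,3-dipolar cycloaddition of a nitrile imine to an alkene. The product is a neutral five-membered ring of C3, N6, N5, C8 and C4. Two bonds form: C8-C4 joins the terminal carbon of the nitrile imine to the methylene end of the alkene, and N6-C3 joins its terminal nitrogen to the alkene carbon that holds the methyl and acetyl groups. No bond is drawn as broken. C4-C3 drops to a single bond, and C8-N5 drops to a double bond. C3 ends up with four different groups, methyl, acetyl, N6 and C4, and the product is drawn with one configuration at that centre. The geometries come from B3LYP-D3(BJ)/def2-SVP and stay the same at both levels; the comparison is of electronic energies in the gas phase; by reaction energy is meant the difference between the separate, relaxed molecules of the two sides. The reaction energy of this step is -63.6 kcal/mol at M06-2X/def2-TZVP, -67.0 kcal/mol at ωB97M-V/def2-TZVP; the shift is -3.4 kcal/mol. Over 323 counted steps of this class, the median shift is -3.4 kcal/mol, with eight of ten between -4.1 kcal/mol and -2.9 kcal/mol; among those counted, this step lies inside that span. On a further step of the class, its reaction energy at M06-2X/def2-TZVP less 3.4 kcal/mol stands for the one at ωB97M-V/def2-TZVP, with a margin of 0.7 kcal/mol, as far as that span reaches from the median; the margin is on the shift between the two levels alone, not on how accurate either level is. On this step -63.6 kcal/mol less 3.4 kcal/mol gives -67.0 kcal/mol, which is the value computed at ωB97M-V/def2-TZVP to the tenth.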